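Here is the reaction on the board, with labels on its reacting atoms: `CCOC(=O)c1c([CH:5]=[O:10])c(C)n(-c2ccccc2)c1C.O=[C:8]([C@@H]1CCC[N:11]1[C:6]1=[CH:7]CCCC1)[OH:2]>>CCOC(=O)c1c([C@@H:5]([OH:10])[C@H:7]2CCCC/[C:6]2=[N+:11]2\CCC[C@H]2[C:8](=O)[O-:2])c(C)n(-c2ccccc2)c1C`. Read left to right, the step is an addition of a proline enamine to an aldehyde. Read off what the drawing tells you. C5 is the formyl carbon on the pyrrole ring of the substrate, C7 is a ring carbon of the double bond in the cyclohexanone proline enamine, and H2 sits on O2 of the carboxylic acid. C5-C7 forms, O10-H2 forms and H2-O2 breaks. You have only these structures in front of you, and so did the forecaster.

The forecaster's first thought was that this aldehyde would be a poor electrophile. The forecaster reasoned that the pyrrole ring would donate into the carbonyl. The neighbouring ester group should offset this only in part. The flanking ester and methyl groups should also hinder the approach to C5. Such an aldehyde should need more charge on O10, and the forecaster inferred a fairly late transition state with a short C5-C7 distance.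

What about the proton? The forecaster argued that separated charge would be costly here. O10 should turn basic only as the new bond develops, and the forecaster reasoned that H2 would then be moving well towards it. The forecaster pictured H2 as roughly shared between O2 and O10 but closer to O10.

And how high should the barrier be? The forecaster reasoned that attraction between the acid and the carbonyl would help. Attraction between the large substrate and the enamine ring should help too. The forecaster judged that these attractions would offset much of the climb. The deactivated aldehyde and the separated charge should add some cost, and the forecaster concluded that a net barrier above zero would remain.

Now for the calculation. For everything that comes, numbers mean electronic energy, gas phase, with barriers from the separated molecules, where nothing else is named. Geometries and energies come from OrbMol v2, a neural network potential.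

How high is the climb, then? The calculation gives a 5.5 kcal/mol barrier. The blind forecast of 6.0 kcal/mol for the barrier lies 0.5 kcal/mol over the calculated value. Only one starting conformer was followed.

Next, the new carbon-carbon bond. In the reactants C5 and C7 are separate atoms of two molecules. The saddle point has a C5-C7 distance of 1.96 Å at the transition state. The forecast of 1.97 Å for C5-C7 is 0.01 Å longer than the calculated value. The product side has a C5-C7 distance of 1.56 Å at the product end of the path.

What do the other bonds look like at the saddle point? The Wiberg bond orders come from GFN2-xTB. The new bond itself shows a C5-C7 bond order of 0.43 at the transition state. In the product C6-C7 and C5-O10 have dropped to single bonds and N11-C6 has risen to a double bond. The saddle point carries a C6-C7 bond order of 1.34 at the transition state and an N11-C6 bond order of 1.36. Around the two oxygens you find a C5-O10 bond order of 1.39 and an O2-C8 bond order of 1.26. For the proton, the computed structure has an H2-O2 bond order of 0.64 and an O10-H2 bond order of 0.19.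

Last, the distances to H2. On the reactant side H2 sits on O2, with an H2-O2 distance of 0.98 Å at the reactant end of the path. On the product side it sits on O10, with an O10-H2 distance of 0.99 Å at the product end of the path. Where is it at the saddle point? H2-O2 at the transition state, 1.05 Å, is shorter than O10-H2, 1.41 Å. The forecaster's guess that H2 would sit closer to O10 did not hold. The blind forecast of 1.20 Å for O10-H2 at the transition state is 0.21 Å shorter than the calculated value. The potential's training target was ωB97M-V/def2-TZVPD, which it reproduces approximately. To match DFT on steps of this kind, the energy of the saddle point was lowered by three tenths of a kcal/mol.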